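In `C[C:8](=O)[CH:4]=[C:3]=[O:5]` the acetyl carbon C8 carries a methyl group and a carbonyl oxygen and is bonded to C4, the carbon with one hydrogen. C4 is doubly bonded to C3, and C3 in turn is doubly bonded to the terminal oxygen O5. The product `C[C:8](=O)[O:5][C:3]#[CH:4]` keeps the acetyl group intact but holds it on O5. Two bonds of the skeleton are exchanged in this one step: C8-O5 forms and C8-C4 breaks. As drawn, C4-C3 rises to a triple bond, while C3-O5 drops to a single bond. The acetyl group thus travels from one end of the three-atom chain to the other, and at the saddle point the reacting atoms C8, C4, C3 and O5 form a ring of four atoms.

The saddle point and the minima on both sides of it were optimised at B3LYP-D3(BJ)/def2-SVP; every other level enters as a single point on those structures. What is open is a matter of numbers. How high is the barrier of this acetyl shift? By how much does the value differ when the level is exchanged?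

For what comes next, energies are given in electronic energy at B3LYP-D3(BJ)/def2-SVP in the gas phase, unless something else is named, and a barrier is counted from the minimum at the reactant end of the path. The shifts are taken up ahead of the absolute values, beginning with the level that shares the basis set of the optimisation. In the calculation, going from B3LYP-D3(BJ)/def2-SVP to B3LYP/def2-SVP//B3LYP-D3(BJ)/def2-SVP, in electronic energy in the gas phase, moves the barrier, counted from the minimum at the reactant end of the path, by 0.5 kcal/mol, which counts as about the same. For the remaining level, going from B3LYP-D3(BJ)/def2-SVP to ωB97M-V/def2-TZVP//B3LYP-D3(BJ)/def2-SVP, in electronic energy in the gas phase, lowers the barrier, counted from the minimum at the reactant end of the path, by 1.8 kcal/mol.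

The barriers themselves stand in the same order. The level of the optimisation yields a 74.9 kcal/mol barrier in electronic energy above the minimum at the reactant end of the path at B3LYP-D3(BJ)/def2-SVP in the gas phase. The first single point gives a 75.4 kcal/mol barrier in electronic energy above the minimum at the reactant end of the path at B3LYP/def2-SVP//B3LYP-D3(BJ)/def2-SVP in the gas phase. The other single point returns a 73.1 kcal/mol barrier in electronic energy above the minimum at the reactant end of the path at ωB97M-V/def2-TZVP//B3LYP-D3(BJ)/def2-SVP in the gas phase.

There remains the energy between the two ends of the path. For the acetyl shift the optimisation level has a 37.9 kcal/mol reaction energy in electronic energy between the minima at the two ends of the path at B3LYP-D3(BJ)/def2-SVP in the gas phase. Beside it stands a 37.5 kcal/mol reaction energy in electronic energy between the minima at the two ends of the path at B3LYP/def2-SVP//B3LYP-D3(BJ)/def2-SVP in the gas phase. The series closes with a 36.1 kcal/mol reaction energy in electronic energy between the minima at the two ends of the path at ωB97M-V/def2-TZVP//B3LYP-D3(BJ)/def2-SVP in the gas phase.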